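How far does the barrier of this step move between two kinds of calculation, and what should I allow for on a next step of the same class?

Let us start from the drawing and the groups that sit on the reacting atoms: `C[C:8](=[O:1])[SiH2:5]c1ccco1>>C[C:8][O:1][SiH2:5]c1ccco1`. The step drawn here, read from left to right, is a 1,2-shift of silicon from carbon to oxygen in an acylsilane.

Take the reactant atom by atom. C8 is the carbonyl carbon, and it carries three groups: a methyl group, the oxygen O1 through a double bond, and the silicon Si5 through a single bond. O1 is bonded to C8 alone and carries nothing else. Si5 has four bonds: one to C8, two to hydrogens, and one to a carbon of a furan ring. That ring has five atoms, four carbons and one oxygen. The ring carbon bonded to Si5 stands next to the ring oxygen.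

Now read across the arrow to see which bonds change. Si5 is attached to C8 on the left and to O1 on the right, so the Si5-C8 bond breaks and a new Si5-O1 bond forms. C8-O1 drops to a single bond. The methyl group, the two hydrogens on Si5 and the furan ring stay bonded as they are on both sides of the arrow.

What is new in the product is the silicon on oxygen: O1 now links C8 and Si5, and C8, a carbene carbon as drawn, bears the methyl group and O1 and nothing else.

Counted from the reactant at its lowest located minimum: electronic energies, gas phase, geometries from B3LYP-D3(BJ)/def2-SVP throughout. Between B3LYP-D3(BJ)/def2-SVP and B3LYP-D3(BJ)/def2-TZVP this step's barrier moves by -3.2 kcal/mol: from 35.2 kcal/mol to 32.0 kcal/mol. Among the 81 steps of its class computed alike the median move is -3.6 kcal/mol; between -4.1 kcal/mol and -3.2 kcal/mol lie eight of ten: this step lies at the upper edge of that span. A next step of this class computed alike: its barrier at B3LYP-D3(BJ)/def2-SVP plus the class's median, give or take 0.5 kcal/mol, is what to expect at B3LYP-D3(BJ)/def2-TZVP: it held in eight of ten or more of these steps. For this step the sum is 31.6 kcal/mol and the barrier at B3LYP-D3(BJ)/def2-TZVP 32.0 kcal/mol: 0.4 kcal/mol apart, within the allowance; with nothing added the two barriers lie 3.2 kcal/mol apart; this step is one of the 81 steps counted.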